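Everything that matters around the reacting atoms can be read straight off the drawing: `CC/[C:3](=[N:4]\c1ccco1)[N:6](C)[C:1](C)=O>>CC/[C:3]([N:4](c1ccco1)[C:1](C)=O)=[N:6]\C`. On the left, the acetyl carbon C1 sits on N6, which also bears a methyl group. C3 carries an ethyl group and is drawn double to N4, and N4 bears a furan ring. On the right, C1 sits on N4 beside the furan ring, while N6 keeps its methyl group and is drawn double to C3.

As drawn, from left to right, this step is a 1,3-shift of an acyl group between the two nitrogens of an amidine.

C1-N4 forms and C1-N6 breaks. C3-N4 drops to a single bond, and N6-C3 rises to a double bond.

What would that cost? The forecaster pictured a cyclic transition state with the acetyl carbon bridging both nitrogens. It reasoned that the shift would have to pay for undoing the amide at N6 before the new amide at N4 is established. The furan ring was expected to make N4 a weaker nucleophile and to raise the cost of the attack on C1.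

The forecaster judged that the reactant would be a well-stabilised ordinary amide with its furan ring conjugated to the imine double bond. In the product, the acetyl and the furan ring were expected to compete for the same lone pair on N4. The methyl group on the new imine nitrogen should offer no conjugation. The forecaster concluded that the step would be uphill.

The setting, unless another is named: electronic energy, ωB97M-V/def2-TZVP//B3LYP-D3(BJ)/def2-SVP, the gas phase, with a barrier measured from the reactant at its lowest located minimum.

For the climb to the saddle point, the calculation finds a 30.3 kcal/mol barrier at ωB97M-V/def2-TZVP//B3LYP-D3(BJ)/def2-SVP in the gas phase, in electronic energy, above the reactant at its lowest located minimum. The blind forecast of 32.0 kcal/mol for the barrier in electronic energy above the reactant at its lowest located minimum at ωB97M-V/def2-TZVP//B3LYP-D3(BJ)/def2-SVP in the gas phase turned out 1.7 kcal/mol too high, which counts as a hit.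

Now take the same saddle point through the other kinds of energy. Zero-point energy brings a 28.2 kcal/mol barrier at ωB97M-V/def2-TZVP//B3LYP-D3(BJ)/def2-SVP in the gas phase, in electronic energy with zero-point energy, above the reactant at its lowest located minimum. Enthalpy comes next, with a 28.4 kcal/mol barrier at ωB97M-V/def2-TZVP//B3LYP-D3(BJ)/def2-SVP in the gas phase, in enthalpy, above the reactant at its lowest located minimum.

The free energy of activation is the difference in Gibbs free energy between the saddle point and the reactant, the quantity that goes into a rate constant. Here the figure is a 27.8 kcal/mol barrier at ωB97M-V/def2-TZVP//B3LYP-D3(BJ)/def2-SVP in the gas phase, in free energy (harmonic, 1 atm), above the reactant at its lowest located minimum. The Grimme treatment of the low modes brings a 28.0 kcal/mol barrier at ωB97M-V/def2-TZVP//B3LYP-D3(BJ)/def2-SVP in the gas phase, in free energy (low modes after Grimme, 1 atm), above the reactant at its lowest located minimum. The molar standard state brings a 27.8 kcal/mol barrier at ωB97M-V/def2-TZVP//B3LYP-D3(BJ)/def2-SVP in the gas phase, in free energy (harmonic, 1 M), above the reactant at its lowest located minimum, and with the Grimme treatment a 28.0 kcal/mol barrier at ωB97M-V/def2-TZVP//B3LYP-D3(BJ)/def2-SVP in the gas phase, in free energy (low modes after Grimme, 1 M), above the reactant at its lowest located minimum.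

Where does the step lead? The path ends on a 7.7 kcal/mol reaction energy at ωB97M-V/def2-TZVP//B3LYP-D3(BJ)/def2-SVP in the gas phase, in electronic energy, between the minima at the two ends of the path. Beside it stands an 11.8 kcal/mol reaction energy at B3LYP-D3(BJ)/def2-SVP in the gas phase, in electronic energy, between the minima at the two ends of the path. Last comes a 3.9 kcal/mol reaction energy at ωB97M-V/def2-TZVP//B3LYP-D3(BJ)/def2-SVP in the gas phase, in electronic energy, between the reactant and the product, each at its lowest located minimum. The blind forecast of 3.0 kcal/mol for the reaction energy in electronic energy between the reactant and the product, each at its lowest located minimum at ωB97M-V/def2-TZVP//B3LYP-D3(BJ)/def2-SVP in the gas phase turned out 0.9 kcal/mol too low, which counts as a hit.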